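The groups on and next to the reacting atoms can be read off the reaction as drawn: `CC(=O)[N-:9]/[N+:2](C)=[N:3]/C.C=CC[CH:4]=[CH2:8]>>C=CC[C@@H:4]1[N:3](C)[N:2](C)[N:9](C(C)=O)[CH2:8]1`. The step drawn here, read from left to right, is a 1,3-dipolar cycloaddition of an azimine to an alkene. The azimine `C/[N:3]=[N+:2](\C)[N-:9]C(C)=O` is an open chain of three nitrogen atoms. N9 carries the formal negative charge and an acetyl group, N2 in the middle carries the formal positive charge and a methyl group, and N3 carries a second methyl group and is drawn double-bonded to N2. The alkene partner `C=CC[CH:4]=[CH2:8]` has two carbon-carbon double bonds, and the reacting one is C4-C8. C4 bears an allyl group and one hydrogen, and C8 is an unsubstituted methylene end. Two bonds form: N3-C4 joins the methyl-bearing end of the chain to the allyl-bearing alkene carbon, and N9-C8 joins the acetyl-bearing end to the methylene end. N3-N2 and C4-C8 each drop to a single bond. The transition state has the endo shape, with the allyl group as the reference group. The product `C=CC[C@H:4]1[CH2:8][N:9](C(C)=O)[N:2](C)[N:3]1C` contains a new five-membered ring of three nitrogen atoms and two carbon atoms, with no formal charge on any nitrogen, and C4, now a stereocentre, bears the allyl group. The two barriers are taken from the separated molecules; one level serves throughout, B3LYP-D3(BJ)/def2-SVP, for geometries and harmonic frequencies too; free energies are for ideal gases at 1 atm each, 298.15 K; in this class two molecules meet at the saddle point. A free energy of activation holds more than the electronic barrier: the changes in zero-point energy and thermal enthalpy, and the entropy change times minus the temperature. In electronic energy the barrier is 7.3 kcal/mol, in free energy 22.3 kcal/mol: this step's correction comes to +15.0 kcal/mol. By itself the entropy term is +14.1 kcal/mol: two molecules that moved freely are one unit at the saddle point, and that motion is now vibration. 198 of this class's steps give a median correction of +15.4 kcal/mol; their middle four fifths span +14.1 kcal/mol to +16.4 kcal/mol; the step told here lies inside that range. An estimate for a further step of the class: its electronic barrier and 15.4 kcal/mol on top, give or take 1.3 kcal/mol; at least four counted steps in five bear that out. Applied here the rule yields 22.7 kcal/mol, the calculation 22.3 kcal/mol; that leaves 0.4 kcal/mol, which is inside the margin. This step's electronic barrier is better taken from ωB97M-V/def2-TZVP, which on the same geometries gives 15.1 kcal/mol.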